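One bond has to be made in `c12[nH]ncc2[nH]c(n1)-c1c([c:5]c(N(C(Nc2c(Cl)c(Cl)ccc2)=O)C[CH:8]=[CH2:3])cc1)C>>C1[C@@H:8]([CH2:3])[c:5]2c(ccc(c2C)-c2[nH]c3c([nH]nc3)n2)N1C(Nc1c(c(ccc1)Cl)Cl)=O`: C8-C5 forms, and no drawn bond breaks. C3-C8 becomes single.

As drawn, the step is an attack of an aryl radical on an allyl group that makes a five-membered ring.

Which groups sit on the reacting atoms? C5 is the ring carbon that bears no hydrogen and carries the unpaired electron. One of its neighbours in the benzene ring bears a methyl group, and the other bears the nitrogen. That nitrogen also holds a carbonyl group, which leads on to the dichlorophenyl ring. C8 is the inner alkene carbon of the allyl group and bears one hydrogen, while C3 is its terminal methylene.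

What does the drawn product look like at these atoms? The new ring runs through C5, C8, the allyl methylene next to nitrogen, the nitrogen and the ring carbon that bears it. C3 stands outside this ring on C8, as a methylene carrying the unpaired electron.

How does the allyl double bond look in the calculation? The reactant shows C3-C8 measuring 1.32 Å in the path's first minimum.

How long are C8-C5 and C3-C8 at the saddle point? The optimised structure shows C8-C5 of length 2.29 Å in the transition state, with C3-C8 of length 1.35 Å at the saddle point.

And in the ring-closed structure? There the computation yields a C8-C5 distance of 1.52 Å in the path's last minimum, beside C3-C8 of length 1.49 Å at the product end.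

How high does the barrier lie, and where does the step finish? For these energies, gas-phase free energy (298 K, 1 atm, low modes treated after Grimme) is meant, counted from the starting minimum. Both geometries and energies stem from OrbMol v2 (a neural network potential). The ring closure comes out with a 3.1 kcal/mol barrier. The step as a whole has a -32.0 kcal/mol reaction energy from the first minimum to the last. The path began from one initial conformer. The potential approximates ωB97M-V/def2-TZVPD.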